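Which bonds have to be made here, and which broken? Read the reaction as drawn, from left to right: `Cl/[CH:6]=[CH:3]/[CH:4]=[CH2:5].O=C1OCC[C:2]1=[CH2:7]>>O=C1OCC[C@@:2]12[CH2:5][CH:4]=[CH:3][C@H:6](Cl)[CH2:7]2`. Two bonds form, C5-C2 and C6-C7. Can you find a bond that breaks outright? You cannot, so look at the double bonds instead. C5-C4 drops to a single bond, C3-C6 drops to a single bond, C2-C7 drops to a single bond, and C4-C3 rises to a double bond.

What do you end up with? C6 carries the chlorine, and C5 and C7 are methylene ends. C2 stands in a five-membered ring, next to the carbonyl carbon. In the product, C2 belongs to that ring and to a new six-membered ring.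

As drawn, from left to right, this step is a Diels-Alder reaction.

Where was the saddle point found? Its geometry and those of the minima on both sides were optimised at B3LYP-D3(BJ)/def2-SVP. The saddle point is exo, and its reacting atoms form a ring of six atoms. Every other level here is a single point on those geometries.

That leaves you with two open questions. What does each change of level do to the barrier of this saddle point? And how high is that barrier at each level? You need one thing in place before any number. The setting, unless another is named: electronic energy, B3LYP-D3(BJ)/def2-SVP, the gas phase, with a barrier measured from the separated molecules.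

Take the shifts, one functional after another, one basis set after another. To begin, with B3LYP-D3(BJ)/def2-SVP as the reference, B3LYP/6-31G(d)//B3LYP-D3(BJ)/def2-SVP gives a barrier, counted from the separated molecules, that is 11.2 kcal/mol higher, in electronic energy in the gas phase. Next, for a change of basis set alone, with B3LYP-D3(BJ)/def2-SVP as the reference, B3LYP-D3(BJ)/def2-TZVP//B3LYP-D3(BJ)/def2-SVP gives a barrier, counted from the separated molecules, that is 3.9 kcal/mol higher, in electronic energy in the gas phase. Now, for a change of functional alone, with B3LYP-D3(BJ)/def2-SVP as the reference, PBE0-D3(BJ)/def2-SVP//B3LYP-D3(BJ)/def2-SVP gives a barrier, counted from the separated molecules, that is 1.7 kcal/mol lower, in electronic energy in the gas phase. Finally, for both changes at once, with B3LYP-D3(BJ)/def2-SVP as the reference, PBE0-D3(BJ)/def2-TZVP//B3LYP-D3(BJ)/def2-SVP gives a barrier, counted from the separated molecules, that is 1.3 kcal/mol higher, in electronic energy in the gas phase.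

Now the second question: how high does the barrier stand? Keep the same order of levels, with the reference level at the front: on the geometries optimised at B3LYP-D3(BJ)/def2-SVP, the saddle point's and those of the minima on both sides, the barrier in electronic energy above the separated molecules in the gas phase comes to 11.2 kcal/mol at B3LYP-D3(BJ)/def2-SVP, 22.4 kcal/mol at B3LYP/6-31G(d), 15.1 kcal/mol at B3LYP-D3(BJ)/def2-TZVP, 9.5 kcal/mol at PBE0-D3(BJ)/def2-SVP and 12.5 kcal/mol at PBE0-D3(BJ)/def2-TZVP.

And the reaction energies? Start from the reference level, where the calculation gives a -48.1 kcal/mol reaction energy at B3LYP-D3(BJ)/def2-SVP in the gas phase, in electronic energy, between the separate, relaxed molecules of the two sides. The level you met at the start of the shifts has a -37.0 kcal/mol reaction energy at B3LYP/6-31G(d)//B3LYP-D3(BJ)/def2-SVP in the gas phase, in electronic energy, between the separate, relaxed molecules of the two sides. Change the basis set alone and you have a -39.9 kcal/mol reaction energy at B3LYP-D3(BJ)/def2-TZVP//B3LYP-D3(BJ)/def2-SVP in the gas phase, in electronic energy, between the separate, relaxed molecules of the two sides. Change the functional alone and you have a -57.6 kcal/mol reaction energy at PBE0-D3(BJ)/def2-SVP//B3LYP-D3(BJ)/def2-SVP in the gas phase, in electronic energy, between the separate, relaxed molecules of the two sides. Make both changes at once and you arrive at a -50.5 kcal/mol reaction energy at PBE0-D3(BJ)/def2-TZVP//B3LYP-D3(BJ)/def2-SVP in the gas phase, in electronic energy, between the separate, relaxed molecules of the two sides.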